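The forecaster's first thought on seeing `C[S@@:7](=[O:9])[S:8][CH2:5]c1c(F)c(F)c(F)c(F)c1F>>C[S:7][OH:9].Fc1c(F)c(F)c([CH:5]=[S:8])c(F)c1F` was that O9 would reach over to H5 and that S8-S7 would break.

As drawn, from left to right, this step is a syn elimination of a thiosulfinate over five centres, giving a thiocarbonyl compound and a sulfenic acid.

Read off the drawing, S7 carries the methyl group and O9 and is bonded to S8. S8 is bonded to C5, and C5 carries H5 and the pentafluorophenyl ring. H5-O9 forms, H5-C5 and S8-S7 break, C5-S8 rises to a double bond, and S7-O9 drops to a single bond.

The forecaster reasoned that stretching S8-S7 would cost less than stretching a carbon-sulfur bond. It reasoned that the pentafluorophenyl ring would pull electron density from C5 and make H5 easier for O9 to take. It also thought that the five-membered cycle and the bent path of the hydrogen would work against the reaction. The forecaster weighed these points and arrived at one figure for the barrier. It assumed that the hydrogen would be about midway in its transfer at the transition state. It expected S8-S7 to be stretched a good way and still be partly intact. The forecaster pictured a central transition state with the hydrogen shared and the new carbon-sulfur double bond only partly formed.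

Now to the calculation, which locates a saddle point with a single imaginary frequency of 1317i cm-1, and there the reacting atoms form a ring of five atoms. For the bond leaving carbon, the optimised structures have H5-C5 at 1.11 Å at the reactant end of the path and H5-C5 at 1.38 Å at the transition state. For the new bond to oxygen, the path has H5-O9 at 0.98 Å at the product end of the path and H5-O9 at 1.22 Å at the transition state. The forecast of 1.35 Å for H5-O9 is 0.13 Å longer than the calculated value. The sulfur-sulfur bond goes from S8-S7 at 2.26 Å at the reactant end of the path to S8-S7 at 2.52 Å at the transition state. The forecast of 2.60 Å for S8-S7 is 0.08 Å longer than the calculated value and counts as a hit.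

Looking at the motion itself, of the stretching of the three forming and breaking bonds in the imaginary mode, H5-O9 makes up 48%, and of the stretching of the three forming and breaking bonds in the imaginary mode, S8-S7 makes up 0%.

Now the bonding: bond orders are Wiberg bond orders in the IAO basis and charges are IAO charges, at B3LYP-D3(BJ)/def2-SVP. The three bonds drawn as changing show a bond order of 0.46 for H5-O9 at the transition state, a bond order of 0.42 for H5-C5 and a bond order of 0.48 for S8-S7. Beside them stand a bond order of 1.29 for C5-S8 and a bond order of 1.10 for S7-O9. The S7-O9 pair starts with 0.96 e on S7 at the reactant end of the path and -0.78 e on O9. Next come 0.73 e on S7 at the transition state and -0.65 e on O9.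

How far has each bond come? H5-O9 stands at 54% of its change in bond order, and H5-C5 stands at 56% of its change in bond order. For the sulfur-sulfur bond, S8-S7 stands at 43% of its change in bond order. On average the three forming and breaking bonds stand at 51% of their change in bond order. The blind forecast that the transition state would be central holds: the transition state is central. Along the path the bonds change in one stage, and at the transition state, H5-C5 and H5-O9 are about equally far along.

That leaves the energy of the step. Unless something else is named, an energy here is a free energy (harmonic, 1 atm) at M06-2X/def2-TZVP on geometries from B3LYP-D3(BJ)/def2-SVP in the gas phase, and a barrier is counted from the reactant at its lowest located minimum. For the whole step there is a reaction energy in free energy (harmonic, 1 atm) between the separate, relaxed molecules of the two sides at M06-2X/def2-TZVP//B3LYP-D3(BJ)/def2-SVP in the gas phase that comes to 6.6 kcal/mol. As for the climb, keeping the structures of the saddle point and of the minima on both sides as B3LYP-D3(BJ)/def2-SVP gave them, the barrier in free energy (harmonic, 1 atm) above the reactant at its lowest located minimum in the gas phase is 12.3 kcal/mol at B3LYP-D3(BJ)/def2-SVP, 16.4 kcal/mol at B3LYP/6-31G(d), 16.9 kcal/mol at B3LYP-D3(BJ)/6-31G(d), 23.9 kcal/mol at ωB97X-D/def2-TZVP and 20.9 kcal/mol at M06-2X/def2-TZVP. The blind forecast of 26.0 kcal/mol for the barrier in free energy (harmonic, 1 atm) above the reactant at its lowest located minimum at M06-2X/def2-TZVP//B3LYP-D3(BJ)/def2-SVP in the gas phase lies 5.1 kcal/mol over the calculated value.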